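Read as drawn, the reaction `CC(=O)N(C)c1ccc([C:8]2=[CH:4][C:10](=[O:6])[C:2](=[O:3])[O:5]2)cc1>>CC(=O)N(C)c1ccc([C:8]([CH:4]=[C:10]=[O:6])=[O:5])cc1.[C-:2]#[O+:3]` places a substituted benzene ring on C8, one hydrogen on C4, the carbonyl oxygen O6 on C10 and the carbonyl oxygen O3 on C2, while O5 is the ring oxygen joined to C8 and C2. As drawn, from left to right, this step is a loss of carbon monoxide from a furan-2,3-dione to an alpha-oxoketene.

The reactant `CC(=O)N(C)c1ccc([C:8]2=[CH:4][C:10](=[O:6])[C:2](=[O:3])[O:5]2)cc1` holds a five-membered ring of O5, C2, C10, C4 and C8. Going round it from the oxygen, O5 is bonded to C2, C2 to C10, C10 to C4, C4 to C8, and C8 back to O5. C2 and C10 are adjacent carbonyl carbons, and O5 makes the C2 carbonyl part of a cyclic ester. Neither C2 nor C10 bears a substituent beyond its carbonyl oxygen. The C4-C8 bond is drawn as a double bond, with the hydrogen on C4 and the benzene ring on C8. At the ring position para to C8, the benzene ring carries a nitrogen that bears a methyl group and an acetyl group. None of the atoms of that amide group is labelled, and the benzene ring stands between it and C8.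

Two bonds break, both at C2: O5-C2 and C2-C10. C2 departs with O3 as carbon monoxide, `[C-:2]#[O+:3]`, and what remains of the ring is the open chain of `CC(=O)N(C)c1ccc([C:8](=[O:5])[CH:4]=[C:10]=[O:6])cc1`. C2-O3 goes from the double bond of the ring carbonyl to the triple bond drawn in carbon monoxide. Within the chain, C4-C8 drops to a single bond, C10-C4 rises to a double bond, and O5-C8 rises to a double bond. O5 is thus a ketone oxygen on C8, which still bears the benzene ring. C4 keeps its hydrogen and links C8 to C10, and O6 is drawn double-bonded to C10 on both sides of the arrow. The two drawings fix which bonds differ between the ends of the step; they carry no information on the path between those ends. The atoms of the reactant are divided between the two products, with the whole substituted benzene ring staying in the chain.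

A bond's progress is the share made of its change in Wiberg bond order from end to end of the path; the energies, electronic, in the gas phase, at B3LYP-D3(BJ)/def2-SVP, count from the minimum at the reactant end of the path. 28.5 kcal/mol up to the saddle point, +19.3 kcal/mol from end to end of the path. The saddle point has O5-C2 at 2.07 Å (bond order 0.25) and C2-C10 at 2.08 Å (bond order 0.35). 68%: so far, on the mean, the two breaking bonds have come at the saddle point; over 158 steps of the class, computed alike, the median is 69%, and the middle eight tenths run from 65% to 74%: this step lies inside that span. Up to a reaction energy of +18.8 kcal/mol, their median, these steps make up the less uphill half, with saddle points at a median of 67%; the other half at 72%: in this class the bonds have come less far at the saddle points of the less uphill steps; this step is of the more uphill half. Three classes, computed alike and ordered by their median reaction energies, each with that median and, behind it, the median of how far the bonds have come at its saddle points: 67 steps of the kind an allylboration of an aldehyde: -36.4 kcal/mol, 38%; 657 steps of the kind a 1,3-dipolar cycloaddition of a diazo compound to an alkene: -23.3 kcal/mol, 34%; this step's own class, 158 steps: +18.8 kcal/mol, 69%. In 78 of every 100 steps of this step's class the bond that stands in O5-C2's place is further along at the saddle point than the one in C2-C10's, in 0 the other way round; in 22 the two are level or no call can be made; in this step O5-C2 is the further along. In this step's class the bonds have come within 5 points of the class's median in eight of ten or more of the steps: so much to allow for on a next step of the class; less far the less uphill that next step is. This step's reaction energy is better taken from ωB97M-V/def2-TZVP, which on the same geometries gives +12.2 kcal/mol. At ωB97M-V/def2-TZVP the median reaction energy for this step's class would be about +12 kcal/mol in place of +18.8 kcal/mol. At ωB97M-V/def2-TZVP the median reaction energy for the 1,3-dipolar cycloaddition of a diazo compound to an alkene would be about -31 kcal/mol in place of -23.3 kcal/mol.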